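In `CC(O)/[C:6]([OH:1])=[CH:3]/O.C[CH:9]=[CH2:7]>>CC(O)[C:6](=[O:1])[CH:3](O)[CH:9](C)[CH3:7]`, the bonds to be made are C3-C9 and C7-H1, and the bond to be broken is O1-H1. The structures as drawn say where these atoms start. In the first molecule, C6 carries O1, which holds H1, and C6 is doubly bonded to C3; C6 also bears a hydroxyethyl group, and C3 bears a hydroxyl group of its own. In the second molecule, C9 carries a methyl group and is doubly bonded to C7, the methylene end. In the same step, C6-O1 rises to a double bond, while C3-C6 and C9-C7 each drop to a single bond. The product is a ketone at C6, and C9 carries two methyl groups, one of them built from C7 and H1.

At the saddle point the reacting atoms form a ring of six atoms. That saddle point and the minima on both sides were optimised at B3LYP-D3(BJ)/def2-SVP, and each other level discussed here is a single point on those geometries. The discussion stays with this one saddle point. How high is its barrier at each level? What does the dispersion term contribute? What do M06-2X/def2-TZVP and ωB97M-V/def2-TZVP give for the same structures?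

The level is B3LYP-D3(BJ)/def2-SVP in the gas phase and the energies are given in electronic energy, unless something else is named; a barrier is counted from the separated molecules. One shift lies within the geometry's own level: at B3LYP-D3(BJ)/def2-SVP, in electronic energy, the D3(BJ) dispersion term lowers the barrier, counted from the separated molecules, by 7.4 kcal/mol. The next single point brings in another functional and another basis set: set against B3LYP-D3(BJ)/def2-SVP, M06-2X/def2-TZVP//B3LYP-D3(BJ)/def2-SVP raises the barrier, counted from the separated molecules, by 9.1 kcal/mol, both in electronic energy in the gas phase. On those same structures, set against B3LYP-D3(BJ)/def2-SVP, ωB97M-V/def2-TZVP//B3LYP-D3(BJ)/def2-SVP raises the barrier, counted from the separated molecules, by 9.2 kcal/mol, both in electronic energy in the gas phase.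

The barriers themselves come in the same order of levels. The geometry's own level yields a barrier in electronic energy above the separated molecules at B3LYP-D3(BJ)/def2-SVP in the gas phase that comes to 22.6 kcal/mol. For the dispersion term's shift, the calculation has as its counterpart a barrier in electronic energy above the separated molecules at B3LYP/def2-SVP//B3LYP-D3(BJ)/def2-SVP in the gas phase that comes to 30.0 kcal/mol. Next comes a barrier in electronic energy above the separated molecules at M06-2X/def2-TZVP//B3LYP-D3(BJ)/def2-SVP in the gas phase that comes to 31.7 kcal/mol. The last of the four is a barrier in electronic energy above the separated molecules at ωB97M-V/def2-TZVP//B3LYP-D3(BJ)/def2-SVP in the gas phase that comes to 31.8 kcal/mol.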